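My first thought, borrowed from the forecaster, is about what the reactant would have to give up. I look at `CC(N)([CH:6]=[O:1])[CH3:8]` and at `CC1(N)[CH:6]([OH:1])[CH2:8]1`. I read the drawn structures and commit to the bookkeeping. H8 sits on C8 in the reactant and on O1 in the product. C8-H8 breaks. O1-H8 forms. C8-C6 forms, and the product has a three-membered carbon ring. C6-O1 drops to a single bond. That is the whole list.

Now the forecast, made from the structures alone. The forecaster reasoned that a strong carbonyl double bond and an unactivated bond from carbon to hydrogen would be spent. It reasoned that the hydrogen of a methyl group should not be acidic. It thought that a closed-shell carbonyl oxygen would be a poor abstractor. The forecaster pictured C8 having to bend toward C6 while H8 would be handed to O1. The barrier was therefore expected to be high. The amino group was expected to help only slightly, because the forecaster judged that it would not be attached to a reacting atom.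

On the geometry, the forecaster argued from an energy-costing step. It reasoned that the transition state should then look like the product in the hydrogen transfer. H8 was expected to be largely delivered to O1. C8-H8 should therefore be strongly stretched, and O1-H8 should be fairly short. The forecaster concluded that the transition state would be late.

Bond orders (Wiberg, IAO basis) and IAO charges are ours, at B3LYP-D3(BJ)/def2-SVP on the geometries of the RGD1 data set. The saddle point and the energies are that set's own: electronic energies at B3LYP-D3/TZVP in the gas phase, each side as the set optimised it. The set assigned the saddle point to this reaction with a trained classifier, and it reports no path followed from it at a DFT level.

I take the hydrogen before anything else. At the saddle point the reacting atoms C8, C6, O1 and H8 form a ring of four atoms. How long is the breaking bond there? The optimised structure has a C8-H8 distance of 1.46 Å at the transition state. On that length: the forecast of 1.60 Å for C8-H8 was 0.14 Å too long, which counts as a hit. Next I ask about the oxygen side of H8. The calculation finds an O1-H8 distance of 1.36 Å. The forecast of 1.12 Å for O1-H8 was 0.24 Å too short.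

I note the carbon-carbon contact too. The saddle point shows a C8-C6 distance of 1.72 Å, with a bond order of 0.54 for C8-C6.

How far has each bond come? In bond order, C8-H8 stands at 71% of its change in bond order, and O1-H8 stands at 30% of its change in bond order. For the ring-closing bond, C8-C6 stands at 55% of its change in bond order. I want one figure for all three: on average the three forming and breaking bonds stand at 52% of their change in bond order. As to where the saddle point lies: the blind forecast that the transition state would be late does not hold: this is a central transition state.

Now the energies. The product side comes with a reaction energy of 19.1 kcal/mol. The way back has a reverse barrier above the product that comes to 70.5 kcal/mol. The forward climb comes out as an 89.7 kcal/mol barrier above the reactant. Concerning this height, the blind forecast of 80.0 kcal/mol for the barrier was 9.7 kcal/mol too low.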